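`FC(F)(F)[C:3]#[CH:2].Cl[B:6](Cl)[Cl:5]`

On the left of the drawing a trifluoromethyl group sits on C3 of the alkyne and a hydrogen on C2, while boron, B6, carries three chlorines, one of them labelled Cl5: `FC(F)(F)[C:3]#[CH:2].Cl[B:6](Cl)[Cl:5]>>FC(F)(F)/[C:3](=[CH:2]/[Cl:5])[B:6](Cl)Cl`. As drawn, from left to right, this step is a haloboration of an alkyne, boron and the halogen adding to one side over four centres.

The alkyne `[CH:2]#[C:3]C(F)(F)F` is a three-carbon chain with C2 as its terminal carbon, and the boron compound `Cl[B:6](Cl)[Cl:5]` is boron trichloride. The right side holds one molecule, `FC(F)(F)/[C:3](=[CH:2]/[Cl:5])[B:6](Cl)Cl`, an alkene with a dichloroboryl group on C3 and a chlorine on C2. Every atom of the two starting molecules appears in it. Two bonds are new on that side: C3-B6 forms at the carbon that bears the trifluoromethyl group, and C2-Cl5 forms at the carbon that bears the hydrogen. One bond is gone: B6-Cl5 breaks, so the chlorine on C2 in the product is the one drawn on boron in the reactant. C3-C2 is drawn triple on the left and double on the right. The product is drawn with a fixed alkene geometry: B6 and Cl5 stand on the same side of C3-C2, and the trifluoromethyl group shares the other side with the hydrogen.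

Throughout this class two molecules become one; for both reaction energies the reactant side's energy is taken off the product side's: a difference between the separate, relaxed molecules of the two sides; geometries, harmonic frequencies and energies are all computed at B3LYP-D3(BJ)/def2-SVP in the gas phase; 298.15 K, every species an ideal gas at 1 atm. This step's reaction energy is -25.7 kcal/mol in electronic energy and -12.7 kcal/mol in free energy: a correction of +13.0 kcal/mol. Two molecules end as one, so free motion has turned into vibration: the entropy term alone comes to +10.7 kcal/mol; beside the entropy term stands +2.3 kcal/mol of zero-point energy and thermal enthalpy. For the 22,021 computed steps of whatever class in which two molecules become one, the largest with 28 non-hydrogen atoms, the median of the corrections is +18.1 kcal/mol and four in five fall between +16.1 kcal/mol and +19.7 kcal/mol; without a class to go by, the estimate is the electronic reaction energy plus 18.1 kcal/mol, give or take 2.0 kcal/mol. The margin is too narrow for some kinds of joining, though, whose correction is only about 15 kcal/mol. Within the class, over 62 counted steps, the correction has its median at +13.7 kcal/mol; +12.6 kcal/mol to +14.6 kcal/mol holds four of five; this step lies inside that range. The class's rule gives a further step's reaction energy in free energy as its electronic reaction energy plus 13.7 kcal/mol, give or take 1.1 kcal/mol, as far as that range reaches from the median; both margins are on the correction between the two kinds of energy, neither on the level's own error. This step by the coarser rule: -7.6 kcal/mol, against -12.7 kcal/mol from the calculation, a gap of 5.1 kcal/mol, outside that rule's margin of 2.0 kcal/mol. By the class's rule the estimate is -25.7 kcal/mol plus 13.7 kcal/mol, or -12.0 kcal/mol: a gap of 0.7 kcal/mol to the computed -12.7 kcal/mol, inside that rule's margin of 1.1 kcal/mol; the nearer estimate is the class's.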